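As drawn, the step is `Brc1ccc(-[c:2]2ccc[c:8]([O:10][CH2:3][CH:5]=[CH2:4])[cH:6]2)cc1>>Brc1ccc([C:2]2=CC=C[C:8](=[O:10])[C@@H:6]2[CH2:4][CH:5]=[CH2:3])cc1`. The ether oxygen O10 sits on ring carbon C8 and carries an allyl group through its methylene end C3, with C5 next and the terminal alkene carbon C4 at the far end. Ring carbon C6 bears a hydrogen and stands between C8 and C2. C2 carries the bromophenyl group, and the bromine lies remote on that second ring. Reading across to the product, C6-C4 forms and O10-C3 breaks. C8-O10 rises to a double bond, as does C3-C5, and C5-C4 drops to a single bond. In the drawn product, C6 holds both a hydrogen and the allyl chain, and it stands between the carbonyl carbon C8 and C2.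

As drawn, from left to right, this step is a Claisen-type [3,3]-sigmatropic rearrangement of an allyl vinyl or allyl aryl ether, sulfide or amine.

Six of the seven labelled atoms form a ring at the transition state, in a boat shape, and a changing bond lies outside that ring.

The forecaster reasoned that the ring would have to give up its stabilization on the way to the saddle point. The forecaster thought that a boat would add an eclipsing penalty over a chair. The forecaster judged that the new carbonyl and the new carbon-carbon bond would roughly balance the lost ring stabilization and the weak ether bond. The bromophenyl group beside C6 was thought to make the product a little less stable. The forecaster concluded that the product would lie a little below the reactant.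

Unless something else is named, an energy here is an electronic energy at ωB97M-V/def2-TZVP on geometries from B3LYP-D3(BJ)/def2-SVP in the gas phase, and a barrier is counted from the reactant at its lowest located minimum. For the boat saddle point the calculation gives a barrier of 44.3 kcal/mol in electronic energy above the reactant at its lowest located minimum at ωB97M-V/def2-TZVP//B3LYP-D3(BJ)/def2-SVP in the gas phase. The blind forecast of 37.0 kcal/mol for the barrier in electronic energy above the reactant at its lowest located minimum at ωB97M-V/def2-TZVP//B3LYP-D3(BJ)/def2-SVP in the gas phase was 7.3 kcal/mol too low.

The first correction is the vibrational zero point, which brings a barrier of 42.6 kcal/mol in electronic energy with zero-point energy above the reactant at its lowest located minimum at ωB97M-V/def2-TZVP//B3LYP-D3(BJ)/def2-SVP in the gas phase. The next rung of the ladder is a barrier of 42.4 kcal/mol in enthalpy above the reactant at its lowest located minimum at ωB97M-V/def2-TZVP//B3LYP-D3(BJ)/def2-SVP in the gas phase. Above that stands a barrier of 43.3 kcal/mol in free energy (harmonic, 1 atm) above the reactant at its lowest located minimum at ωB97M-V/def2-TZVP//B3LYP-D3(BJ)/def2-SVP in the gas phase, and the other standard state gives a barrier of 43.3 kcal/mol in free energy (harmonic, 1 M) above the reactant at its lowest located minimum at ωB97M-V/def2-TZVP//B3LYP-D3(BJ)/def2-SVP in the gas phase.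

The treatment of low modes after Grimme gives each vibration an entropy between that of a harmonic oscillator and that of a free rotor, closer to the rotor the softer the vibration, while zero-point energy and enthalpy stay harmonic. With that treatment the ladder arrives at a barrier of 43.0 kcal/mol in free energy (low modes after Grimme, 1 atm) above the reactant at its lowest located minimum at ωB97M-V/def2-TZVP//B3LYP-D3(BJ)/def2-SVP in the gas phase, and the other standard state gives a barrier of 43.0 kcal/mol in free energy (low modes after Grimme, 1 M) above the reactant at its lowest located minimum at ωB97M-V/def2-TZVP//B3LYP-D3(BJ)/def2-SVP in the gas phase.

The same saddle point can also be reached in the count from a second starting point, the end of the path on the reactant side. The climb from there comes out as a barrier of 43.9 kcal/mol in electronic energy above the minimum at the reactant end of the path at ωB97M-V/def2-TZVP//B3LYP-D3(BJ)/def2-SVP in the gas phase.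

The step ends at the ring ketone, with a 9.8 kcal/mol reaction energy in electronic energy between the minima at the two ends of the path at ωB97M-V/def2-TZVP//B3LYP-D3(BJ)/def2-SVP in the gas phase. Beside it stands a 10.2 kcal/mol reaction energy in electronic energy between the minima at the two ends of the path at B3LYP-D3(BJ)/def2-SVP in the gas phase. The third figure for this end of the step is an 8.2 kcal/mol reaction energy in electronic energy between the separate, relaxed molecules of the two sides at ωB97M-V/def2-TZVP//B3LYP-D3(BJ)/def2-SVP in the gas phase. The blind forecast of -6.0 kcal/mol for the reaction energy in electronic energy between the separate, relaxed molecules of the two sides at ωB97M-V/def2-TZVP//B3LYP-D3(BJ)/def2-SVP in the gas phase was 14.2 kcal/mol too low.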